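At the reactant end of the path no bond has yet started to change, and the structure can be read as drawn. The reaction is `Cn1cc(OC(F)(F)F)[n:6][c:9]1[N:5]=[N+:7]=[N-:3]>>Cn1cc(OC(F)(F)F)[n:6]2[c:9]1[n:5][n:7][n:3]2`. As drawn, from left to right, this step is an azide-tetrazole ring closure.

The reactant holds one five-membered ring with three carbons and two nitrogens. One ring nitrogen carries a methyl group; the other is N6, which has no substituent. C9 stands between these two nitrogens and bears an open chain of three nitrogens, N5, N7 and N3, joined in that order. N5 is bonded to C9, N7 carries a formal positive charge, and N3, at the free end of the chain, carries a formal negative charge. The trifluoromethoxy group is attached to the ring carbon next to N6, and the remaining ring carbon bears a hydrogen.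

The drawing asks for one new bond, N6-N3. N6 and N3 are already linked through C9, N5 and N7, so this bond closes a second five-membered ring. The product as drawn has two five-membered rings that share the bond between N6 and C9. C9-N5 gains double-bond character in the same step, and N7-N3 becomes part of the new ring.

Energies and bond orders enter from here on. Unless something else is named, an energy here is an electronic energy at B3LYP-D3(BJ)/def2-SVP in the gas phase, and a barrier is counted from the minimum at the reactant end of the path. The charges are IAO charges and the bond orders are of Wiberg's kind, in the IAO basis.

What does the bond between N6 and N3 look like close to the start of the stretch in which the bonds change? At 1% of the stretch of the path in which the bonds change the electronic energy at B3LYP-D3(BJ)/def2-SVP in the gas phase is 18.5 kcal/mol above the minimum at the reactant end of the path, with N6-N3 at 2.42 Å (bond order 0.09).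

The atoms to keep in view are still N6 and N3. Where does the transition state lie? The transition state comes at 58% of the stretch of the path in which the bonds change.

How far has the bond change come at that point? Judged by how far the bond change has come at the transition state, 49% (under 40% early, over 60% late), the transition state is central; the per cent of the stretch says where it lies on the way, which is another measure.

And what do N6 and N3 show there? At 58% of the stretch of the path in which the bonds change the electronic energy at B3LYP-D3(BJ)/def2-SVP in the gas phase is 28.9 kcal/mol above the minimum at the reactant end of the path, with N6-N3 at 1.84 Å (bond order 0.57). The point at 58% of that stretch is not the path's end: its energy stands 11.5 kcal/mol above the minimum at the product end of the path. The step as a whole comes with a 17.4 kcal/mol reaction energy in electronic energy between the minima at the two ends of the path at B3LYP-D3(BJ)/def2-SVP in the gas phase.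

How high is the barrier of this step? The calculation gives a 28.9 kcal/mol barrier in electronic energy above the minimum at the reactant end of the path at B3LYP-D3(BJ)/def2-SVP in the gas phase. Right beside it stands a 26.4 kcal/mol barrier in electronic energy above the minimum at the reactant end of the path at ωB97M-V/def2-TZVP//B3LYP-D3(BJ)/def2-SVP in the gas phase.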